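`Clc1cccc([N:8]=[N+:2]=[N-:6])c1.C/[CH:7]=[CH:9]\C=O`

The bonds of this step change in a ring of five atoms, N8, N2, N6, C7 and C9, laid out in the reaction `Clc1cccc([N:8]=[N+:2]=[N-:6])c1.C/[CH:7]=[CH:9]\C=O>>C[C@H:7]1[N:6]=[N:2][N:8](c2cccc(Cl)c2)[C@H:9]1C=O`. The step drawn here, read from left to right, is a 1,3-dipolar cycloaddition of an azide to an alkene. Partner A is `[N-:6]=[N+:2]=[N:8]c1cccc(Cl)c1`, which bears N2, N6 and N8, and partner B is `C/[CH:7]=[CH:9]\C=O`, which bears C7 and C9. In the drawing, N8 carries the chlorophenyl group, C7 carries a methyl group and C9 carries the carbonyl group. Two bonds form, N8-C9 and N6-C7, and they join the two ends of the nitrogen chain to the two alkene carbons. C9-C7 drops to a single bond, and N8-N2 drops to a single bond as well. Three questions arise from these structures. How long are the two new bonds at the transition state, how far has each come, and which partner gives electrons?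

At the saddle point the ring has N8-C9 at 2.19 Å and N6-C7 at 1.98 Å at the transition state. The closed ring has an N8-C9 distance of 1.46 Å at the product end of the path and an N6-C7 distance of 1.48 Å. Progress along each bond needs a measure, and here bond orders are Wiberg bond orders in the IAO basis and charges are IAO charges, at B3LYP-D3(BJ)/def2-SVP. In the calculation, N8-C9 has made 31% of its change in bond order at the transition state, and N6-C7 has made 46% of its change in bond order. Comparing the two new bonds, at the transition state, N8-C9 is less advanced than N6-C7. The bonds already present in the ring carry a bond order of 1.41 for N8-N2 at the transition state, a bond order of 1.41 for C9-C7 and a bond order of 2.03 for N6-N2. Over the whole ring, the two forming bonds have made 38% of their change in bond order on average, and the transition state is early. Along the computed route, the path has a single stage. As for the electrons, partner B has given up 0.05 e of charge at the transition state, and partner A has taken up 0.05 e of charge at the transition state.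

The remaining questions concern energy: how high is the barrier, and where does the step end? Here energies are given in enthalpy at ωB97M-V/def2-TZVP//B3LYP-D3(BJ)/def2-SVP in the gas phase and a barrier is counted from the complex of the two partners, unless something else is named. The calculation places the step at a 23.1 kcal/mol barrier at ωB97M-V/def2-TZVP//B3LYP-D3(BJ)/def2-SVP in the gas phase, in enthalpy, above the complex of the two partners. The path ends with a -22.3 kcal/mol reaction energy at ωB97M-V/def2-TZVP//B3LYP-D3(BJ)/def2-SVP in the gas phase, in enthalpy, between the minima at the two ends of the path.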